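The question is how high the barrier of the step `CC[C:1](=[C:3]=[O:7])[C:10](C)=[O:4].[CH2:2]=[O:8]>>CC[C:1]1=[C:10](C)[O:4][CH2:2][O:8][C:3]1=[O:7]` stands and what its transition state looks like. The forecaster had the structures, the bonds that change, the level and the medium before it, and it had no number of the calculation.

The step drawn here, read from left to right, is a [4+2] cycloaddition of an alpha-oxoketene with a carbonyl compound to a 1,3-dioxin-4-one. Partner A is `CC[C:1](=[C:3]=[O:7])[C:10](C)=[O:4]`, which bears C1, C3, O4, O7 and C10, and partner B is `[CH2:2]=[O:8]`, which bears C2 and O8. The product, `CC[C:1]1=[C:10](C)[O:4][CH2:2][O:8][C:3]1=[O:7]`, carries a six-membered ring. Two bonds form in this step, O4-C2 and C3-O8. O4 is the acetyl oxygen of partner A and C2 is the carbon of partner B, while C3 is the central ketene carbon of partner A and O8 is the oxygen of partner B. C1 bears the ethyl group and C10 bears the methyl group. Reading the drawing from left to right, C10-C1 rises to a double bond, and O4-C10, C1-C3 and C2-O8 each drop to a single bond.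

From these structures the forecaster reasoned that C3 was strongly electrophilic. It argued that O8 would add to C3 by donating a lone pair. The forecaster expected C3-O8 to lead strongly, and O4 should only begin to reach toward C2. C3-O8 should therefore be well on its way to a bond at the transition state, and O4-C2 should remain long. The forecaster judged formaldehyde the most reactive carbonyl partner available, and it reasoned that this choice of partner should keep the barrier down. The forecaster thought that the ring closure should release energy and should not call for a late saddle. To the forecaster, averaging a nearly formed bond with a barely begun one would give a central transition state.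

The optimised structure is a saddle point with a single imaginary frequency of 192i cm-1. At C3 the new contact stands at a C3-O8 distance of 2.15 Å at the transition state, and the forecast of 1.75 Å for C3-O8 came out 0.40 Å too short. The contact at O4 shows an O4-C2 distance of 2.14 Å, and the forecast of 2.30 Å for O4-C2 came out 0.16 Å too long. O4-C2 at the transition state, 2.14 Å, and C3-O8, 2.15 Å, are about the same. Ring closure brings an O4-C2 distance of 1.41 Å at the product end of the path and a C3-O8 distance of 1.38 Å.

Charges are IAO charges and bond orders are Wiberg bond orders in the IAO basis. How far have the bonds come at the saddle point? The structure carries a bond order of 0.19 for O4-C2 at the transition state and a bond order of 0.17 for C3-O8. Within partner A the same structure shows a bond order of 1.17 for C10-C1, a bond order of 1.64 for O4-C10 and a bond order of 1.46 for C1-C3. Beside them stand a bond order of 1.74 for C2-O8 and a bond order of 2.07 for C3-O7. O4-C2 has made 18% of its change in bond order, and C3-O8 has made 17% of its change in bond order. The two forming bonds have made 17% of their change in bond order on average. The blind forecast that the transition state would be central does not hold: this is an early transition state.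

O4-C2 and C3-O8 are about equally far along at the transition state, and the same structure has a synchronicity of 0.97 at the transition state. The blind forecast that C3-O8 would lead strongly does not hold. Along the path O4-C2 and C3-O8 change together. The path runs in two stages through a single transition state, with no minimum between them. How is the motion divided in the vibration of the saddle point? O4-C2 makes up 33% of the stretching of the two forming bonds in the imaginary mode, and C3-O8 makes up 67% of the stretching of the two forming bonds in the imaginary mode.

The separated partners come next, through their frontier orbitals. Partner A offers the HOMO of partner A at -6.7 eV at B3LYP-D3(BJ)/def2-SVP and the LUMO of partner A at -1.4 eV at B3LYP-D3(BJ)/def2-SVP. Partner B offers the HOMO of partner B at -7.4 eV at B3LYP-D3(BJ)/def2-SVP and the LUMO of partner B at -1.3 eV at B3LYP-D3(BJ)/def2-SVP. The gap from the HOMO of partner A to the LUMO of partner B at B3LYP-D3(BJ)/def2-SVP, 5.5 eV, is smaller than the gap from the HOMO of partner B to the LUMO of partner A at B3LYP-D3(BJ)/def2-SVP, 6.0 eV.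

The energies remain. Barriers are counted from the separated molecules; unless something else is named they are given in electronic energy, in the gas phase, at B3LYP-D3(BJ)/def2-SVP. The step as a whole comes to a -37.0 kcal/mol reaction energy in electronic energy between the separate, relaxed molecules of the two sides at B3LYP-D3(BJ)/def2-SVP in the gas phase. What each partner pays to reach the saddle point is a matter of shape: the electronic distortion energy of partner A at B3LYP-D3(BJ)/def2-SVP in the gas phase, 13.3 kcal/mol, is larger than that of partner B, 1.4 kcal/mol.

The surroundings are a separate question. Going from the gas phase to a conductor-like polarizable continuum model of acetonitrile at B3LYP-D3(BJ)/def2-SVP, in electronic energy, raises the barrier, counted from the separated molecules, by 2.4 kcal/mol. Going from the gas phase to the SMD (solvation model based on density) continuum model of toluene at B3LYP-D3(BJ)/def2-SVP, in electronic energy, moves the barrier, counted from the separated molecules, by 0.6 kcal/mol, which counts as about the same.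

The barrier itself can be stated in several ways on the same structures. One figure is a 6.7 kcal/mol barrier in electronic energy above the separated molecules at ωB97M-V/def2-TZVP//B3LYP-D3(BJ)/def2-SVP in the gas phase. A second is a 5.9 kcal/mol barrier in electronic energy above the separated molecules at B3LYP-D3(BJ)/def2-TZVP//B3LYP-D3(BJ)/def2-SVP in the gas phase. A third is a 5.4 kcal/mol barrier in electronic energy above the separated molecules at M06-2X/6-31G(d)//B3LYP-D3(BJ)/def2-SVP in the gas phase. The last figure comes from the split into distortion and interaction. The 13.3 kcal/mol of electronic energy to distort partner A, the 1.4 kcal/mol of electronic energy to distort partner B and the electronic interaction energy of -12.3 kcal/mol between them add up to the barrier of 2.4 kcal/mol in electronic energy above the separated molecules at B3LYP-D3(BJ)/def2-SVP in the gas phase. The blind forecast of 12.0 kcal/mol for the barrier in electronic energy above the separated molecules at B3LYP-D3(BJ)/def2-SVP in the gas phase came out 9.6 kcal/mol too high.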